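`N(C)(Cc1ccc(cc1)Cl)C([C@@:3]1(C)[N:5]([CH2:4]C1)[C:2](=[O:1])[CH2:6]Cc1csc2ccccc12)=O`

On N5 sit C3 and C4, the ring neighbours of an azetidine, and on C2 sit the carbonyl oxygen O1 and the methylene C6. You asked what happens when this amide turns, and those four atoms are where to look. Here is the whole molecule: `N(C)(Cc1ccc(cc1)Cl)C([C@@:3]1(C)[N:5]([CH2:4]C1)[C:2](=[O:1])[CH2:6]Cc1csc2ccccc12)=O`. C4 is a ring methylene, joined through a second ring methylene to C3. C3 is a stereocentre holding a methyl and a second amide, whose nitrogen bears a methyl and a chlorobenzyl group. C6 leads through one further methylene to a benzothiophene, attached on its thiophene ring. The step is a turn about the carbon-nitrogen bond in a tertiary amide. The azetidine travels as one unit with N5, while O1 and C6 stay on C2, and the second amide and the benzothiophene simply ride along at the ends. The neural network potential OrbMol v2 yielded both geometries and energies. The drawing leaves your question in several parts. Which ring carbon sits on the side of O1 at each end? Where do C3 and C4 point at the top of the turn? Does N5 stay level or fold? Does C2-N5 stretch, and do its carbonyl and methylene partners on C2 respond? How high is the top, and which end lies lower?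

Begin with the ends of the turn. C4 and C3 trade places: C4 is on the side of O1 in the form it leaves, C3 in the form it reaches. At the saddle point both groups on N5 lean toward O1, one on each face of the carbonyl plane. Now follow each ring carbon by its angle. The torsion angle O1-C2-N5-C4 moves from about 5° through 66° at the saddle to about -165°. The torsion O1-C2-N5-C3 moves from about 180° through -48° at the transition state to about -25°. Next look at the nitrogen itself. In the form it leaves the total of the bond angles around N5 is 360°, at the transition state about 335°, in the form it reaches 352°. The central bond comes after that. C2-N5 goes from 1.35 Å through 1.43 Å in the transition structure to 1.36 Å. Finally, check the other two bonds at C2. C2-O1 goes from 1.22 Å in the form it leaves to 1.21 Å at the transition state and to 1.22 Å in the form it reaches. C2-C6 passes from 1.51 Å in the form it leaves to 1.51 Å at the saddle and to 1.52 Å in the form it reaches. OrbMol v2 was built to copy ωB97M-V with def2-TZVPD. That leaves the energies, the last of your questions. Barriers start from the first minimum, in gas-phase electronic energy. The turn passes over a saddle point 15.9 kcal/mol above the start. The path was traced from one initial conformer. End minus start is 0.6 kcal/mol, too little to call one the lower. Just one of the two ways over the top was followed.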